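In `N[C:8](=O)[NH:9]/[C:4](N)=[N:5]/O>>[H]/[N:9]=[C:4](\N)[N:5](O)[C:8](N)=O`, the bond to be made is C8-N5 and the bond to be broken is N9-C8. The class of this step gathers steps that start from one molecule, drawn from two public data sets and recomputed alike, in each of which, as here, a carbon-nitrogen bond forms, a carbon-nitrogen bond breaks, a carbon-nitrogen single bond becomes a double bond and a carbon-nitrogen double bond becomes a single bond. Of a structure only the changing bonds, and which of them have an atom in common, decide on membership; 9 non-hydrogen atoms is the largest member's size. The reactant is a neutral open chain built on C4, which carries three nitrogen atoms: an amino group, N5 through the drawn double bond, and N9 through a single bond. N5 bears a hydroxyl group and no hydrogen. N9 bears one hydrogen and joins C4 to C8. C8 is a carbonyl carbon with an amino group of its own, and N9, C8 and that amino group make up a urea unit. The carbamoyl group, C8 with its oxygen and amino group, passes from N9 to N5, the nitrogen on the other side of C4. In the same step, N9-C4 rises to a double bond and C4-N5 drops to a single bond. At the saddle point the reacting atoms C4, N5, C8 and N9 form a ring of four atoms. The product is an isomer of the reactant: N5 now carries three single bonds, to C4, C8 and the hydroxyl oxygen, and N9 is an imine nitrogen with C4 as its sole heavy neighbour. Both barriers are electronic energies in the gas phase, counted from the minimum at the reactant end of the path, on geometries from B3LYP-D3(BJ)/def2-SVP. -0.5 kcal/mol: by so much this step's barrier moves from B3LYP/def2-SVP, 49.4 kcal/mol, to B3LYP-D3(BJ)/def2-SVP, 48.9 kcal/mol. Among the 83 steps of its class computed alike the median move is 0.0 kcal/mol; between -0.8 kcal/mol and +0.7 kcal/mol lie eight of ten: this step lies inside that span. In the median the class hardly moves, by 0.0 kcal/mol: what matters is the allowance; for a next step computed alike expect the barrier at B3LYP-D3(BJ)/def2-SVP within 0.8 kcal/mol of its barrier at B3LYP/def2-SVP plus the class's median: of the steps counted, eight of ten or more bear that out. Taken as it is, this step's barrier at B3LYP/def2-SVP misses the one at B3LYP-D3(BJ)/def2-SVP by 0.5 kcal/mol; with the median added it reads 49.4 kcal/mol and misses by 0.5 kcal/mol: within the allowance. This step is one of the 83 steps counted.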